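Bonds to make and break, read off `C=[N:4][C:9](N)(O)[CH2:6][OH:3]>>C=[N:4][CH2:6][C:9](N)(O)[OH:3]`: C6-N4 and C9-O3 form, C6-O3 and C9-N4 break. A carbon-nitrogen bond forms, a carbon-oxygen bond forms, a carbon-nitrogen bond breaks and a carbon-oxygen bond breaks: this step and the other members of its class, steps that start from one molecule, taken from two public data sets and computed anew, share this pattern of bonds. Of a structure only the changing bonds, and which of them have an atom in common, decide on membership; 10 non-hydrogen atoms is the largest member's size. Now the drawing, for my own later use. The reactant `C=[N:4][C:9](N)(O)[CH2:6][OH:3]` is an open chain, with no ring and no formal charge anywhere. C9 has four non-hydrogen neighbours and no hydrogen: an amino group, a hydroxy group, N4 and C6. C6 is a methylene carbon lying between C9 and O3. O3 is the oxygen of a hydroxy group, with C6 as its one carbon neighbour. N4 is singly bonded to C9 and doubly bonded to a methylidene carbon that carries no label. Worth noting how the changing bonds share atoms: N4 stands in C6-N4 and C9-N4, O3 in C9-O3 and C6-O3, C9 in C9-O3 and C9-N4, and C6 in C6-N4 and C6-O3. New in the product `C=[N:4][CH2:6][C:9](N)(O)[OH:3]`: C6 now bears N4, and C9 now bears O3, which gives C9 two hydroxy groups beside its amino group. At the saddle point, N4, C9, C6 and O3 form a ring of four atoms. On geometries from B3LYP-D3(BJ)/def2-SVP throughout: electronic energies in the gas phase, with barriers from the minimum at the reactant end of the path. Between M06-2X/def2-TZVP and ωB97M-V/def2-TZVP this step's barrier moves by -3.3 kcal/mol: from 90.8 kcal/mol to 87.5 kcal/mol. For that change the class's median is -2.1 kcal/mol over 107 steps computed alike; eight of ten lie between -3.6 kcal/mol and -0.8 kcal/mol; this step lies inside that span. The barrier at ωB97M-V/def2-TZVP of a next step computed alike is estimated by its barrier at M06-2X/def2-TZVP with the class's median added, give or take 1.5 kcal/mol: in the class itself that held for eight of ten or more of the steps. If nothing is added, this step's barrier at M06-2X/def2-TZVP is 3.3 kcal/mol off the one at ωB97M-V/def2-TZVP; once the median is added the distance is 1.2 kcal/mol (the sum: 88.7 kcal/mol): within the allowance. This step is one of the 107 steps counted.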